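Here is the step as drawn: `CC[C:1]1=[CH:6][CH:13]=[C:11](C)[CH2:10][CH2:9]1.[CH2:5]=[CH2:4]>>CC[c:1]1[cH:6][cH:13][c:11](C)[cH:10][cH:9]1.[CH3:5][CH3:4]`. C9 stands next to C1, which carries the ethyl group, and C10 stands next to C11, which carries the methyl group. C5 and C4, in the other molecule, carry only hydrogens besides each other. What has to change? H10-C10 and C9-H9 break, H10-C5 and H9-C4 form, and C5-C4 drops to a single bond. As drawn, from left to right, this step is a transfer of two hydrogens from a dihydroarene to an alkene, drawn as one step.

A careful reader wants two things settled before trusting any figure. How high is the saddle point of this step? And when someone says "the barrier", which quantity is meant? Both questions need a calculation. Energies are given in electronic energy at ωB97M-V/def2-TZVP//B3LYP-D3(BJ)/def2-SVP in the gas phase and a barrier is counted from the separated molecules, unless something else is named. The step then faces a barrier that comes to 34.2 kcal/mol above the separated molecules, in electronic energy at ωB97M-V/def2-TZVP//B3LYP-D3(BJ)/def2-SVP in the gas phase.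

Does bare electronic energy tell enough? Zero-point energy is the vibrational energy that a molecule keeps even in its lowest state. Once it is included, the step has a barrier that comes to 31.7 kcal/mol above the separated molecules, in electronic energy with zero-point energy at ωB97M-V/def2-TZVP//B3LYP-D3(BJ)/def2-SVP in the gas phase. What does the enthalpy say? The calculation arrives at a barrier that comes to 30.9 kcal/mol above the separated molecules, in enthalpy at ωB97M-V/def2-TZVP//B3LYP-D3(BJ)/def2-SVP in the gas phase. Free energy asks for choices of its own, and each choice has to be named. With every mode harmonic, the step shows a barrier that comes to 42.3 kcal/mol above the separated molecules, in free energy (harmonic, 1 atm) at ωB97M-V/def2-TZVP//B3LYP-D3(BJ)/def2-SVP in the gas phase. What if the low modes are handled apart? Then the step carries a barrier that comes to 42.8 kcal/mol above the separated molecules, in free energy (low modes after Grimme, 1 atm) at ωB97M-V/def2-TZVP//B3LYP-D3(BJ)/def2-SVP in the gas phase. And what of the standard state? Taking the other one, the harmonic treatment gives a barrier that comes to 40.4 kcal/mol above the separated molecules, in free energy (harmonic, 1 M) at ωB97M-V/def2-TZVP//B3LYP-D3(BJ)/def2-SVP in the gas phase. The same switch, with the low modes handled apart, leaves a barrier that comes to 40.9 kcal/mol above the separated molecules, in free energy (low modes after Grimme, 1 M) at ωB97M-V/def2-TZVP//B3LYP-D3(BJ)/def2-SVP in the gas phase.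

What happens to the barrier when the same geometries are evaluated anew? With the saddle point and the minima on both sides kept as optimised at B3LYP-D3(BJ)/def2-SVP, the barrier in electronic energy above the separated molecules in the gas phase comes to 23.4 kcal/mol at B3LYP-D3(BJ)/def2-SVP, 23.1 kcal/mol at PBE0-D3(BJ)/def2-TZVP, 30.5 kcal/mol at ωB97X-D/6-311+G(d,p) and 34.2 kcal/mol at ωB97M-V/def2-TZVP. Two comparisons remain to be checked. Set against B3LYP-D3(BJ)/def2-SVP, PBE0-D3(BJ)/def2-TZVP//B3LYP-D3(BJ)/def2-SVP moves the barrier, counted from the separated molecules, by 0.3 kcal/mol: the two values count as about the same; both barriers are in electronic energy in the gas phase. Set against B3LYP-D3(BJ)/def2-SVP, ωB97X-D/6-311+G(d,p)//B3LYP-D3(BJ)/def2-SVP raises the barrier, counted from the separated molecules, by 7.1 kcal/mol; both barriers are in electronic energy in the gas phase.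

Does a surrounding medium alter the barrier? Taking the continuum models one at a time, the barrier, counted from the separated molecules, moves by 0.4 kcal/mol on the way from the gas phase into a conductor-like polarizable continuum model of acetonitrile, at B3LYP-D3(BJ)/def2-SVP, in electronic energy: the two values count as about the same. Next, the barrier, counted from the separated molecules, moves by 0.3 kcal/mol on the way from the gas phase into the SMD (solvation model based on density) continuum model of acetonitrile, at B3LYP-D3(BJ)/def2-SVP, in electronic energy: the two values count as about the same. A second solvent brings the last two checks. Here the barrier, counted from the separated molecules, moves by 0.2 kcal/mol on the way from the gas phase into a conductor-like polarizable continuum model of toluene, at B3LYP-D3(BJ)/def2-SVP, in electronic energy: the two values count as about the same. Then the barrier, counted from the separated molecules, moves by 0.4 kcal/mol on the way from the gas phase into the SMD (solvation model based on density) continuum model of toluene, at B3LYP-D3(BJ)/def2-SVP, in electronic energy: the two values count as about the same.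

Where does the step lead? The step shows a reaction energy of -40.6 kcal/mol between the minima at the two ends of the path, in electronic energy at B3LYP-D3(BJ)/def2-SVP in the gas phase. The calculation reaches a reaction energy of -37.9 kcal/mol between the minima at the two ends of the path, in electronic energy at ωB97M-V/def2-TZVP//B3LYP-D3(BJ)/def2-SVP in the gas phase.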